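`CCC[CH2:4][OH:6].C[N:2]=[CH2:9]>>CCC[CH:4]=[O:6].C[NH:2][CH3:9]`

`Fc1cc(F)cc([CH2:4][OH:6])c1.C[N:2]=[CH2:9]>>Fc1cc(F)cc([CH:4]=[O:6])c1.C[NH:2][CH3:9]`

The two reactions shown share their class: either one, taken from left to right as drawn, is an uncatalysed transfer of two hydrogens from an alcohol to an imine.

The two structures differ at one place: the group on C4, propyl in the propyl member and 3,5-difluorophenyl in the 3,5-difluorophenyl member. On the left-hand side of each reaction stand the alcohol and the imine. In the alcohol, C4 carries O6 and H4, and O6 carries H6. In the imine, N2 bears a methyl group and is doubly bonded to the methylene carbon C9. On the right-hand side stand an aldehyde, with C4 doubly bonded to O6, and an amine, in which N2 carries the former H6 and C9 carries the former H4. Two bonds form, H4-C9 and H6-N2. Two break, H4-C4 and O6-H6. C4-O6 rises to a double bond, and C9-N2 drops to a single bond. The changed group sits directly on C4, an atom whose bonds change, on both sides of the reaction: on the alcohol carbon at the left, on the aldehyde carbon at the right. In the 3,5-difluorophenyl member a ring carbon is the point of attachment, and the two fluorine atoms stand on the ring, further off from C4. In the propyl member a chain of three carbons is attached there.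

A reaction energy is, for both members, the difference between the separate, relaxed molecules of the two sides, left-hand side subtracted from right-hand side; what is compared throughout is the electronic reaction energy in the gas phase; lower means further towards the negative; at 1.0 kcal/mol or less apart, two reaction energies are too close to call; the structures of reactants and products were optimised once, at B3LYP-D3(BJ)/def2-SVP, and both levels use them.

The propyl member has a reaction energy of -10.2 kcal/mol at B3LYP/def2-SVP, the 3,5-difluorophenyl member one of -11.8 kcal/mol, so that the 3,5-difluorophenyl member lies 1.6 kcal/mol lower.

Taken at B3LYP-D3(BJ)/def2-SVP, the reaction energy is -10.1 kcal/mol in the propyl member's case and -11.6 kcal/mol in the 3,5-difluorophenyl member's: a difference of 1.5 kcal/mol, and the 3,5-difluorophenyl member lies lower.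

The 3,5-difluorophenyl member's reaction energy less the propyl member's equals the energy of an exchange on paper, in which the 3,5-difluorophenyl member's reaction runs forwards and the propyl member's backwards.

On going from B3LYP/def2-SVP to B3LYP-D3(BJ)/def2-SVP the reaction energy of the propyl member shifts by +0.1 kcal/mol, the one of the 3,5-difluorophenyl member by +0.2 kcal/mol; with its sign, the difference is -1.6 kcal/mol before and -1.5 kcal/mol after the change, 0.1 kcal/mol apart.

Within the class (169 counted pairs from 157 reactions), this change of level shifts a reaction energy by 0.5 kcal/mol and the difference within a pair by 0.2 kcal/mol, median sizes; in eight pairs out of ten the difference changes by at most 0.6 kcal/mol; 117 pairs can be ranked at B3LYP/def2-SVP, and at B3LYP-D3(BJ)/def2-SVP the ranking is unchanged in 109, reversed in none and lost, as too close, in 8; the pairs counted for the class include this pair.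

In the case of one more pair from this class, the difference at B3LYP/def2-SVP is kept as the estimate at B3LYP-D3(BJ)/def2-SVP, with 0.6 kcal/mol either way covering eight cases out of ten; the lower member stays the lower in 109 of 117 pairs that can be ranked; a difference changes by 0.2 kcal/mol in the median, a reaction energy on its own shifts by 0.5 kcal/mol: at least twice as much; whether either level is right in itself, these counts do not say.

This pair: a change of 0.1 kcal/mol in the difference, within the 0.6 kcal/mol that covers eight pairs in ten; at B3LYP/def2-SVP as at B3LYP-D3(BJ)/def2-SVP, the lower reaction energy belongs to the 3,5-difluorophenyl member.

How often such an estimate holds was counted on some computed cases of the class; for further cases it may hold less often.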